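Here is the scheme: `C[C:2](=[CH2:1])[C:4](C=O)=[N+:3]=[N-:7]>>C[C:2]1=[C:4](C=O)[N:3]=[N:7][CH2:1]1`. Start with what hangs on the atoms that matter. C4 carries an aldehyde group and the diazo unit, whose nitrogens are N3 and then the terminal N7. C4 is also joined to C2, which carries a methyl group and the methylene end, C1. So the chain runs C1, C2, C4, N3, N7, and its two ends are the atoms that have to meet. Neither end carries a substituent: C1 has its two hydrogens, and N7 has nothing on it besides N3. The aldehyde group and the methyl group both sit on inner atoms of the chain. On the right of the scheme, the product is a five-membered ring.

The step drawn here, read from left to right, is a 1,5-electrocyclisation of a vinyldiazo compound to a 3H-pyrazole.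

As a chemist reading the drawing, I count one new bond, C1-N7, and nothing that breaks outright. The remaining changes are a shift of bonds along the chain: C1-C2 drops to a single bond, C2-C4 rises to a double bond, and C4-N3 drops to a single bond. That leaves several things open. How close are the two ends at the saddle point? How far has the new bond come there, and where do the neighbouring bonds stand? Does charge build up on either end on the way? How high is the climb, and where does the step end?

Charges are IAO charges and bond orders are Wiberg bond orders in the IAO basis, at B3LYP-D3(BJ)/def2-SVP. At the saddle point the calculation has C1-N7 measuring 2.15 Å at the transition state, with a C1-N7 bond order of 0.46. In the closed ring the optimised structure has C1-N7 measuring 1.47 Å at the product end of the path. C1-N7 has made 42% of its change in bond order at the transition state. Along the chain, the neighbouring bonds stand at a C2-C4 bond order of 1.31 and a C1-C2 bond order of 1.43. The nitrogen pair comes out with an N3-N7 bond order of 2.12.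

Now the two ends and their charges. The calculation starts with C1 with a charge of -0.33 e at the reactant end of the path and reaches the saddle point with C1 with a charge of -0.33 e at the transition state. The other end starts as N7 with a charge of -0.06 e at the reactant end of the path and stands as N7 with a charge of -0.06 e at the transition state.

Where does that put the saddle point between the two ends of the reaction? The saddle point is central, and the path runs in one stage.

Now the energies: the setting, unless another is named: electronic energy, ωB97M-V/def2-TZVP//B3LYP-D3(BJ)/def2-SVP, the gas phase, with a barrier measured from the reactant at its lowest located minimum. Getting over this saddle point takes a barrier of 26.9 kcal/mol in electronic energy above the reactant at its lowest located minimum at ωB97M-V/def2-TZVP//B3LYP-D3(BJ)/def2-SVP in the gas phase. Once the ring is closed, the step comes out with a -9.9 kcal/mol reaction energy in electronic energy between the reactant and the product, each at its lowest located minimum at ωB97M-V/def2-TZVP//B3LYP-D3(BJ)/def2-SVP in the gas phase.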